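In `C/[N:2]=[CH:4]/[CH-:1][N+:5]#[C:7]c1ccncc1>>C[n:2]1[cH:4][cH:1][n:5][c:7]1-c1ccncc1`, a methyl group sits on N2, and a pyridine ring, joined through the carbon opposite its nitrogen, sits on C7. As drawn, from left to right, this step is a ring closure of a C-imidoyl nitrile ylide to an imidazole. N2 is an imine nitrogen: besides the methyl group, it carries a double bond to C4. C4 bears one hydrogen and is bonded to C1, which bears one hydrogen and the formal negative charge. C1 is bonded to N5, which bears the formal positive charge and a triple bond to C7. The atoms N2, C4, C1, N5 and C7 form an open chain whose ends, N2 and C7, are unbonded as drawn. The one bond that forms is C7-N2, which closes a five-membered imidazole ring and leaves both formal charges gone from the drawing. In a Kekulé structure of that ring, C4-N2 drops to a single bond, C1-C4 rises to a double bond and C7-N5 is a double bond. N2 now has three single bonds, to the methyl group, C4 and C7, and C7 lies between the two ring nitrogens. Barriers from the reactant at its lowest located minimum, in electronic energy, in the gas phase, on geometries optimised at B3LYP-D3(BJ)/def2-SVP. The barrier of this step: 1.8 kcal/mol at M06-2X/def2-TZVP; 2.0 kcal/mol at ωB97M-V/def2-TZVP; the move, +0.2 kcal/mol. The 77 steps of its class computed alike show -1.3 kcal/mol in the median for that change, eight of ten between -1.8 kcal/mol and +0.8 kcal/mol: this step lies inside that span. The class's median move, -1.3 kcal/mol, is smaller than the allowance, so it is the allowance that counts; take what M06-2X/def2-TZVP gives for the barrier of a next step computed alike, add the class's median, and the result estimates the ωB97M-V/def2-TZVP barrier within an allowance of 2.1 kcal/mol: of the steps counted, eight of ten or more bear that out. If nothing is added, this step's barrier at M06-2X/def2-TZVP is 0.2 kcal/mol off the one at ωB97M-V/def2-TZVP; the median puts the sum at 0.5 kcal/mol, a distance of 1.5 kcal/mol: within the allowance; here the barrier at M06-2X/def2-TZVP taken as it is lies nearer than the sum. This step is one of the 77 steps counted.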